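`CC[C:2]#[N+:8][N-:9]C.CC/[CH:4]=[N:5]/C`

Five atoms make up the ring in which the bonds change: C2, N8, N9, C4 and N5, all labelled in `CC[C:2]#[N+:8][N-:9]C.CC/[CH:4]=[N:5]/C>>CC[C:2]1=[N:8][N:9](C)[C@H:4](CC)[N:5]1C`. As drawn, from left to right, this step is a 1,3-dipolar cycloaddition of a nitrile imine to an imine. Partner A is `CC[C:2]#[N+:8][N-:9]C`, which bears C2, N8 and N9, and partner B is `CC/[CH:4]=[N:5]/C`, which bears C4 and N5.

C2 carries an ethyl group and N9 a methyl group; C4 carries an ethyl group and a hydrogen, and N5 a methyl group. Two bonds form, C2-N5 and N9-C4. In the same step N5-C4 drops to a single bond, and C2-N8, drawn triple on the left, is drawn double on the right. The drawing leaves the timing open. Do the two new bonds close in unison? If they do not, which one moves ahead? Where on the path does the saddle point lie?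

Is there a true saddle point to speak of? The optimised structure has a single imaginary frequency of 278i cm-1, and of the stretching of the two forming bonds in the imaginary mode, C2-N5 makes up 87%. What distances does it have? It shows C2-N5 at 2.13 Å and N9-C4 at 2.51 Å at the transition state. For scale, the path ends with C2-N5 measuring 1.41 Å at the product end of the path and N9-C4 measuring 1.47 Å.

Lengths leave the electronic change open. The charges are IAO charges and the bond orders are of Wiberg's kind, in the IAO basis, at B3LYP-D3(BJ)/def2-SVP. The two forming bonds show a bond order of 0.26 for C2-N5 at the transition state and a bond order of 0.16 for N9-C4. The other three bonds of the ring stand at a bond order of 2.05 for C2-N8, a bond order of 1.73 for N5-C4 and a bond order of 1.41 for N8-N9. Where does that place the saddle point? On average the two forming bonds stand at 20% of their change in bond order, and the transition state is early. Is there an intermediate on the way? The path runs in two stages through a single transition state, with no minimum between them. And the sequence? Along the path C2-N5 changes before N9-C4.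

Now the energies. Unless something else is named, an energy here is an electronic energy with zero-point energy at ωB97X-D/def2-SVP on geometries from B3LYP-D3(BJ)/def2-SVP in the gas phase and a barrier is counted from the complex of the two partners. Which pairing of frontier orbitals lies closer? The gap from the HOMO of partner A to the LUMO of partner B at B3LYP-D3(BJ)/def2-SVP, 5.7 eV, is smaller than the gap from the HOMO of partner B to the LUMO of partner A at B3LYP-D3(BJ)/def2-SVP, 6.5 eV. What does it cost to bend each partner into shape? The electronic distortion energy of partner A at B3LYP-D3(BJ)/def2-SVP in the gas phase, 11.9 kcal/mol, is larger than that of partner B, 3.7 kcal/mol. Against that cost stands an electronic interaction energy of -15.1 kcal/mol between the two distorted partners at the transition state at B3LYP-D3(BJ)/def2-SVP in the gas phase.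

How high is the climb from the complex? The calculation gives a barrier of 10.2 kcal/mol in electronic energy with zero-point energy above the complex of the two partners at ωB97X-D/def2-SVP//B3LYP-D3(BJ)/def2-SVP in the gas phase. And where does the step end? It ends with a reaction energy of -58.7 kcal/mol in electronic energy with zero-point energy between the minima at the two ends of the path at ωB97X-D/def2-SVP//B3LYP-D3(BJ)/def2-SVP in the gas phase.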